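The forecaster saw the structures and the bonds that change; it saw no number of the calculation. The reaction as drawn is `O=[N+]([O-])c1cccc(C[CH2:9][C:8](=O)[CH:3]=[N+:1]=[N-:6])c1>>[N:6]#[N:1].O=[N+]([O-])c1cccc(C[CH2:9][CH:3]=[C:8]=O)c1`. On the left, the chain begins at a benzene ring that bears a nitro group in the meta position. A methylene group leads from the ring to the methylene carbon C9, and C9 is bonded to the carbonyl carbon C8. C8 is bonded to C3, which carries one hydrogen and the diazo unit of N1 and N6. Three bonds are drawn as forming or breaking: C9-C3 forms, while C9-C8 and C3-N1 break. N1 and N6 leave as dinitrogen, with N1-N6 rising from a double to a triple bond. C8-C3 rises to a double bond, so C3 and C8 end up as the two cumulated carbons of a ketene, with C9 now on C3.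

As drawn, from left to right, this step is a Wolff rearrangement.

The forecaster reasoned that all three bond changes would happen in one elementary step. It pictured C9 moving with its electron pair as N1 departed. It reasoned that this shift would stabilise the electron deficiency developing at C3. The forecaster argued that conjugation between the diazo unit and the carbonyl would stabilise the reactant and raise the barrier. It judged that a primary alkyl carbon would be a competent but unenthusiastic migrating group. The forecaster assumed that the nitrophenyl ring would be too remote to alter the barrier more than slightly. It concluded that the barrier would be typical of concerted rearrangements of alkyl diazoketones. The forecaster expected loss of dinitrogen to lead and the shift of C9 to lag. C9-C3 should still be long at the saddle point, and C9-C8 should be only modestly stretched from a normal single bond. The forecaster concluded that the transition state would be early, since the shift of C9 would be barely begun and the ketene geometry would still be distant.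

The question of height comes next. As a convention, unless something else is named, an energy here is an electronic energy at ωB97M-V/def2-TZVP on geometries from B3LYP-D3(BJ)/def2-SVP in the gas phase, and a barrier is counted from the reactant at its lowest located minimum. The calculation gives a barrier of 35.1 kcal/mol in electronic energy above the reactant at its lowest located minimum at ωB97M-V/def2-TZVP//B3LYP-D3(BJ)/def2-SVP in the gas phase. The blind forecast of 28.0 kcal/mol for the barrier in electronic energy above the reactant at its lowest located minimum at ωB97M-V/def2-TZVP//B3LYP-D3(BJ)/def2-SVP in the gas phase was 7.1 kcal/mol too low. Across the whole step, the balance is a -31.6 kcal/mol reaction energy in electronic energy between the separate, relaxed molecules of the two sides at ωB97M-V/def2-TZVP//B3LYP-D3(BJ)/def2-SVP in the gas phase.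

The geometry starts from the reactant, which has a C9-C8 distance of 1.53 Å at the reactant end of the path and a C3-N1 distance of 1.31 Å. The optimised saddle point has a C9-C3 distance of 2.22 Å at the transition state. The forecast of 2.15 Å for C9-C3 was 0.07 Å too short, which counts as a hit. The path closes with a C9-C3 distance of 1.51 Å at the product end of the path. Back at the saddle point, the bond to the carbonyl carbon appears as a C9-C8 distance of 1.60 Å at the transition state. The forecast of 1.62 Å for C9-C8 was 0.02 Å too long, which counts as a hit. The bond to the departing nitrogen appears as a C3-N1 distance of 2.14 Å.

The electronic picture needs a definition: the bond orders are of Wiberg's kind, in the IAO basis and the charges are IAO charges, at B3LYP-D3(BJ)/def2-SVP. The diazo end begins with C3 with a charge of -0.29 e at the reactant end of the path and N1 with a charge of 0.26 e. The saddle point carries C3 with a charge of -0.22 e at the transition state and N1 with a charge of 0.03 e. The three bonds drawn as forming or breaking appear in the calculation as C9-C3 with a bond order of 0.19, C9-C8 with a bond order of 0.78 and C3-N1 with a bond order of 0.23. Two further bonds stand as C8-C3 with a bond order of 1.42 and N1-N6 with a bond order of 2.92. C9-C3 has covered 19% of the way to its product bond order. C9-C8 has covered 20% of the way to its product bond order. C3-N1 has covered 83% of the way to its product bond order. The three forming and breaking bonds have made 40% of their change in bond order on average. The blind forecast that the transition state would be early does not hold: this is a central transition state.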